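The diene `FC(F)(F)[C:7]([CH:3]=[CH2:2])=[CH2:6]` carries a trifluoromethyl group on C7, one of its two inner carbons. C7 is bonded to the methylene end C6, and the other inner carbon, C3, is bonded to the methylene end C2. The alkyne `N#C[C:8]#[CH:4]` carries a cyano group on C8, and its other carbon, C4, bears a hydrogen. The trifluoromethyl group thus stands next to one reacting atom, C6, and the cyano group stands directly on another, C8.

Which bonds can these two molecules make? Each methylene end must find one alkyne carbon, and this can happen in two ways. The para path pairs C2 with C8 and C6 with C4: `FC(F)(F)[C:7]([CH:3]=[CH2:2])=[CH2:6].N#C[C:8]#[CH:4]>>N#C[C:8]1=[CH:4][CH2:6][C:7](C(F)(F)F)=[CH:3][CH2:2]1`. The meta path pairs C2 with C4 and C6 with C8: `FC(F)(F)[C:7]([CH:3]=[CH2:2])=[CH2:6].N#C[C:8]#[CH:4]>>N#C[C:8]1=[CH:4][CH2:2][CH:3]=[C:7](C(F)(F)F)[CH2:6]1`. The two new bonds close a ring of six atoms in each case. In `N#C[C:8]1=[CH:4][CH2:6][C:7](C(F)(F)F)=[CH:3][CH2:2]1` the carbons bearing the two groups, C7 and C8, stand opposite each other in the ring; in `N#C[C:8]1=[CH:4][CH2:2][CH:3]=[C:7](C(F)(F)F)[CH2:6]1` they have one ring atom, C6, between them. On both paths C3-C7 rises to a double bond, C2-C3 and C7-C6 each drop to a single bond, and the triple bond between C8 and C4 drops to a double bond.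

How should the two barriers compare? The forecaster reasoned that the cyano group would give the remote carbon C4 the larger orbital coefficient. It reasoned that the trifluoromethyl group would pull density from C6 and leave the larger diene coefficient on C2. The forecaster argued that matching large with large would pair C2 with C4 and help the meta path. The forecaster thought that joining C8 to C6 would bring a penalty on that same path. It judged that this penalty would be small and that the orbital effect would be weak. The forecaster expected that these two opposing effects would leave the barriers in a near-tie.

Unless the sentence names something else, read every energy as electronic energy at ωB97M-V/def2-TZVP on geometries from B3LYP-D3(BJ)/def2-SVP in the gas phase and every barrier as measured from the separated molecules. As for the two barriers, the blind forecast that the two barriers would come out about the same holds: the barrier in electronic energy above the separated molecules at ωB97M-V/def2-TZVP//B3LYP-D3(BJ)/def2-SVP in the gas phase on the para path, 18.9 kcal/mol, and that on the meta path, 18.8 kcal/mol, are about the same.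

How far has each path come at its transition state? By bond order is meant the Wiberg bond order in the IAO basis, at B3LYP-D3(BJ)/def2-SVP. The reacting atoms form a ring of six atoms at each transition state.

Take the para path. C2-C8 has made 19% of its change in bond order at the para transition state, and C6-C4 has made 36% of its change in bond order. Set side by side, at the para transition state, C6-C4 is further along than C2-C8. Counting both new bonds, the two forming bonds have made 28% of their change in bond order on average at the para transition state, and the calculation adds a synchronicity of 0.70 at the para transition state.

On the meta path the pairing changes. C2-C4 has made 35% of its change in bond order at the meta transition state, and C6-C8 has made 21% of its change in bond order. For the pair, the two forming bonds have made 28% of their change in bond order on average, and the optimised structure has a synchronicity of 0.75 at the meta transition state.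

Where on each path does the saddle point stand? The transition state is early in both paths.

How wide is the gap between the two barriers? Set against each other, the barrier in electronic energy above the separated molecules at ωB97M-V/def2-TZVP//B3LYP-D3(BJ)/def2-SVP in the gas phase of the meta path and that of the para path lie 0.1 kcal/mol apart, which counts as about the same. Here the meta path and the para path lie too close to name a winner.

Do the two transition states differ in how far the new bonds have come? The mean share of their change in bond order that the two forming bonds have made at the para transition state, 28%, and that at the meta transition state, 28%, are about the same.

Now the two products. The reaction energy in electronic energy between the separate, relaxed molecules of the two sides at ωB97M-V/def2-TZVP//B3LYP-D3(BJ)/def2-SVP in the gas phase on the para path, -70.6 kcal/mol, and that on the meta path, -70.3 kcal/mol, are about the same.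

The geometry's own level offers a second look at the barriers: the barrier in electronic energy above the separated molecules at B3LYP-D3(BJ)/def2-SVP in the gas phase on the para path, 12.6 kcal/mol, and that on the meta path, 13.2 kcal/mol, are about the same.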